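The starting molecule is `C[C:8]([CH3:9])([CH2:4]CC#N)[N+:6](C)(C)[O-:7]`, an amine oxide. N6 carries a formal positive charge and holds two methyl groups, O7 and C8. O7 carries a formal negative charge. C8 is a quaternary carbon: besides N6 it holds two methyl groups and a chain of two methylene carbons that ends in a cyano group. C4 is the methylene carbon next to C8, and C9 is one of the two methyl carbons on C8. Both C4 and C9 carry hydrogens.

Which hydrogen goes to O7? That question makes the fork. On the methylene hydrogen path the reaction is `C[C:8](C)([CH2:4]CC#N)[N+:6](C)(C)[O-:7]>>C[C:8](C)=[CH:4]CC#N.C[N:6](C)[OH:7]`. H4-O7 forms, while H4-C4 and C8-N6 break. C4-C8 rises to a double bond, and the alkene is `CC(C)=CCC#N`, with three carbon substituents on its double bond. On the methyl hydrogen path the reaction is `C[C:8](CCC#N)([CH3:9])[N+:6](C)(C)[O-:7]>>C[C:8](CCC#N)=[CH2:9].C[N:6](C)[OH:7]`. H9-O7 forms, while H9-C9 and C8-N6 break. C9-C8 rises to a double bond, and the alkene is `C=C(C)CCC#N`, a terminal alkene with two carbon substituents on its double bond. The other product is the same on both paths, `C[N:6](C)[OH:7]`, with the transferred hydrogen on O7.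

What would one expect from these structures alone? The forecaster reasoned that the new double bond would be partly formed in the transition state. It thought that the path building the trisubstituted alkene would gain some of that stabilization. The terminal alkene should offer less of it. The forecaster also reasoned that a secondary carbon should hold its hydrogen by a weaker bond, and that the cyano group should make this hydrogen slightly more removable. Against this, the forecaster expected a cost on the methylene hydrogen path: the chain on C4 would eclipse a methyl group on C8. The forecaster judged that the first two effects would slightly outweigh this cost. The forecaster expected that the methylene hydrogen path would have the lower barrier, and that the gap would be small.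

What do the saddle points look like? The bond orders are of Wiberg's kind, in the IAO basis, at B3LYP-D3(BJ)/def2-SVP. For the hydrogen leaving C4, the optimised structure has lengths of 1.30 Å for H4-O7 and 1.30 Å for H4-C4 and 2.19 Å for C8-N6 at the transition state of the methylene hydrogen path. H4-C4 and H4-O7 are about equally far along at the transition state of the methylene hydrogen path. For the hydrogen leaving C9, the computed structure has lengths of 1.34 Å for H9-O7 and 1.27 Å for H9-C9 and 2.22 Å for C8-N6 at the transition state of the methyl hydrogen path. At the transition state of the methyl hydrogen path, H9-C9 and H9-O7 are about equally far along. As for the place of each saddle point along its path, the transition state is central in both paths.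

How high do the two saddle points stand? Throughout, unless the sentence names something else, read every energy as electronic energy at ωB97M-V/def2-TZVP on geometries from B3LYP-D3(BJ)/def2-SVP in the gas phase and every barrier as measured from the reactant at its lowest located minimum. On the barriers, the blind forecast that the methylene hydrogen path would have the lower barrier holds: the barrier in electronic energy above the reactant at its lowest located minimum at ωB97M-V/def2-TZVP//B3LYP-D3(BJ)/def2-SVP in the gas phase on the methylene hydrogen path, 25.7 kcal/mol, is lower than that on the methyl hydrogen path, 27.6 kcal/mol. In the calculation, the methylene hydrogen path is favoured over the methyl hydrogen path, of the paths computed, and the barrier in electronic energy above the reactant at its lowest located minimum at ωB97M-V/def2-TZVP//B3LYP-D3(BJ)/def2-SVP in the gas phase of the methylene hydrogen path lies 1.9 kcal/mol below that of the methyl hydrogen path. The blind forecast of 1.5 kcal/mol for the gap by which the methylene hydrogen path would lie below the other, both barriers taken in electronic energy above the reactant at its lowest located minimum at ωB97M-V/def2-TZVP//B3LYP-D3(BJ)/def2-SVP in the gas phase, came out 0.4 kcal/mol too small, which counts as a hit.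

What separates the two sides of each reaction? The reaction energy in electronic energy between the separate, relaxed molecules of the two sides at ωB97M-V/def2-TZVP//B3LYP-D3(BJ)/def2-SVP in the gas phase on the methyl hydrogen path, 5.2 kcal/mol, and that on the methylene hydrogen path, 4.6 kcal/mol, are about the same.

And the two transition states, set side by side? The two paths are about the same in the C8-N6 distance, the mean share of their change in bond order that the three forming and breaking bonds have made and the synchronicity, all at the transition state.

One further pair of barriers remains: the barrier in electronic energy above the reactant at its lowest located minimum at B3LYP-D3(BJ)/def2-SVP in the gas phase on the methyl hydrogen path, 18.0 kcal/mol, is higher than that on the methylene hydrogen path, 15.5 kcal/mol.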